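Notes on this pair: `COC(=O)[C@@H]1C[C@H:7]2[N:3]=[N:2][C@:8]1(C)[N:1]=[N:4]2>>COC(=O)[C@@H]1C[CH:7]=[N:3][N:2]=[C:8]1C.[N:4]#[N:1]` and `C[C@@:8]12CC[C@@H:7]([N:3]=[N:2]1)[N:4]=[N:1]2>>C[C:8]1=[N:2][N:3]=[CH:7]CC1.[N:4]#[N:1]`. The pair shown is made of two reactions of a single class: each time, from left to right as drawn, a retro-Diels-Alder loss of dinitrogen from the bridged adduct of an azine and an alkene or allene.

Same in both the methoxycarbonyl member and the hydrogen member: the left-hand side is one bicyclic molecule, with C7 and C8 as bridgeheads joined by three bridges of two atoms each. One bridge is N2 and N3, doubly bonded to each other. Another is N1 and N4, also doubly bonded. The third is two carbons. C8 carries a methyl group and C7 a hydrogen.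

The right-hand side has two molecules. One is dinitrogen, made of N1 and N4. The other is a six-membered ring of four carbons and two nitrogens.

Gone on the right-hand side are C8-N1 and N4-C7: those two bonds break. N1-N4 is a double bond on the left-hand side and a triple bond on the right-hand side. C8-N2 rises to a double bond, and so does C7-N3. N3-N2 drops to a single bond.

The one group that changes between the members sits on the bridge carbon bonded to C8: a methoxycarbonyl group in the methoxycarbonyl member, a hydrogen in the hydrogen member. That carbon is next to C8 on both sides of the reaction, and a methylene separates it from C7.

A reaction energy is, for both members, the difference between the separate, relaxed molecules of the two sides, left-hand side subtracted from right-hand side; two reaction energies within 1.0 kcal/mol of each other are too close to call; otherwise the more negative one is named as the lower; the level B3LYP-D3(BJ)/def2-SVP and electronic energy are common to the four reaction energies; the four numbers rest on the structures optimised in the gas phase.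

Taken in the gas phase, the reaction energy is -33.6 kcal/mol in the methoxycarbonyl member's case and -32.3 kcal/mol in the hydrogen member's; the methoxycarbonyl member's reaction energy is the lower of the two, by 1.3 kcal/mol.

The methoxycarbonyl member has a reaction energy of -34.0 kcal/mol in a conductor-like polarizable continuum model of acetonitrile, the hydrogen member one of -32.8 kcal/mol; the two differ by 1.2 kcal/mol, with the methoxycarbonyl member the lower.

The hydrogen member's reaction energy less the methoxycarbonyl member's equals the energy of an exchange on paper, in which the hydrogen member's reaction runs forwards and the methoxycarbonyl member's backwards.

Between the gas phase and the conductor-like model of acetonitrile the shifts in reaction energy are -0.4 kcal/mol for the methoxycarbonyl member, -0.5 kcal/mol for the hydrogen member; the difference was +1.3 kcal/mol and becomes +1.2 kcal/mol: a change of 0.1 kcal/mol.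

The count for this class covers 416 pairs built from 385 reactions: one reaction energy shifts by 2.4 kcal/mol and a pair's difference by 0.3 kcal/mol (median sizes); in eight pairs out of ten the difference changes by 0.7 kcal/mol at most; a lower member can be named in the gas phase in 191 pairs: in the conductor-like model of acetonitrile the same member is lower in 157, the other in none, and the call is too close in 34; the pairs counted for the class include this pair.

Looking ahead to the next pair of this class, take the difference in the conductor-like model of acetonitrile to be its value in the gas phase: within 0.7 kcal/mol of that value eight times out of ten; in 157 of the 191 ranked pairs the lower member stays the same; one reaction energy alone shifts by 2.4 kcal/mol in the median, at least double the 0.3 kcal/mol of a difference; what is measured is the change of medium, not the error of the continuum model.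

Carried over unchanged, this pair's difference would be off by 0.1 kcal/mol, within the 0.7 kcal/mol allowed; the ranking is the same both times: the methoxycarbonyl member lies lower in the gas phase and in the conductor-like model of acetonitrile.

How often such an estimate holds was counted on some computed cases of the class; for further cases it may hold less often.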